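`c1c([CH2:6][C@@H:8]2[CH2:3][CH2:1][CH2:5][N:4]([CH2:7]2)[C:2](=O)[c:9]2cc(c(cc2)-n2cc(nc2)C)OC)ccc(F)c1`

I start at the methylimidazole end. Its ring nitrogen is bonded to a benzene ring that also carries a methoxy group. From that benzene ring I step to C9, and C9 is bonded to the carbonyl carbon C2. C2 is bonded to N4. N4 belongs to a saturated ring with C5, C1, C3, C8 and C7. C8 carries C6, and C6 leads on to a fluorophenyl ring. The motion is a piperidine ring leaving its chair. The atoms that move are C5-C1-C3-C8-C7-N4. Both energies and geometries were taken from the neural network potential OrbMol v2.

The forecaster saw only the drawing and the motion, and began from a plain saturated carbocycle, reasoning that the amide kept N4 nearly planar and left the torsions around it partly prepared for distortion. Leaving the chair was therefore judged to cost about what it cost in that carbocycle, perhaps slightly less. The planar nitrogen was thought to take some torsional strain out of the twist form and bring the end energy down a little. The barrier itself was placed mainly in the eclipsing along C5-C1-C3-C8, where several carbon-carbon torsions had to flatten, and that cost was taken to survive largely intact. The benzyl group on C8 was allowed to stay pseudo-equatorial and add only a small penalty through gauche contacts, while the hydrogens on C7 and C5, pressing against the carbonyl oxygen and the aryl ring, were thought to change little. A slight contact between the fluorophenyl ring and the amide aryl ring in the folded form offered a small offset in the gas phase. The forecaster then committed to a barrier in the middle of the carbocyclic range and a twist-boat somewhat beneath its carbocyclic value.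

Shape first. C6 on C8 is equatorial in the starting chair. The ring starts as a chair and ends as a twist-boat. The ring's puckering amplitude goes from 0.57 Å in the chair to 0.57 Å in the transition structure and to 0.77 Å in the twist-boat. The sum of the three bond angles at N4 is about 350° in the chair, 359° at the saddle point and about 355° in the twist-boat. The twist about C2-N4 (zero when flat) is about 5° at the transition state.

Then the energies. Gas-phase electronic energy is meant, measured from the starting minimum, unless said otherwise. I find a barrier of 9.2 kcal/mol in electronic energy. The path was traced from a single starting conformer. I hold the forecast against this. The guess for the barrier in electronic energy, 10.5 kcal/mol, was 1.3 kcal/mol too high. I also get a free energy barrier of 8.9 kcal/mol at 298 K (low modes after Grimme).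

The end point next. The second minimum sits 4.5 kcal/mol above the first in electronic energy. The free energy of the step at 298 K comes to 4.2 kcal/mol. The guess for the end minus the start in electronic energy, 4.6 kcal/mol, ended up 0.1 kcal/mol too high. The potential imitates ωB97M-V/def2-TZVPD. My ledger also holds a barrier of 4.7 kcal/mol in electronic energy for the way back. The opposite chair lies beyond this step and was not calculated.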